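I take the step as drawn: `C[Se@@:1](=[O:7])[CH2:5]/[CH:8]=[CH:2]/C1CCCC1>>C[Se:1][O:7][C@@H:2](C1CCCC1)[CH:8]=[CH2:5]`.

C2-O7 has to form. C5-Se1 has to break. I read the left side atom by atom. Se1 carries a methyl group, O7 and C5. O7 is doubly bonded to Se1. C5 is a methylene carbon joined to C8. C8 is doubly bonded to C2. C2 bears the cyclopentyl ring and one hydrogen.

Now the right side. O7 stands between Se1 and C2. Se1 keeps its methyl group and has lost C5. C2 keeps the cyclopentyl ring and its hydrogen, and it now carries O7 as well. C8-C5 rises to a double bond. C2-C8 drops to a single bond. Se1-O7 drops to a single bond. The chain C5, C8, C2 has three carbons. Selenium leaves one end of it, at C5, and oxygen arrives at the opposite end, at C2. The methyl group on selenium stays as drawn. The cyclopentyl ring stays as drawn too. The drawing marks Se1 as a stereocentre on the left and C2 as one on the right.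

The step drawn here, read from left to right, is a [2,3]-sigmatropic rearrangement of an allylic sulfoxide or selenoxide (the Mislow-Evans type).

Se1, O7, C2, C8 and C5 are the reacting atoms. At the transition state they form a ring of five atoms. The path runs in one stage.

Now I need my terms for the numbers. Energies are given in electronic energy at B3LYP-D3(BJ)/def2-SVP in the gas phase, unless something else is named, and a barrier is counted from the minimum at the reactant end of the path. Bond orders are Wiberg bond orders in the IAO basis.

I follow the path from the reactant end. The atoms to watch are C2 and O7 on one side, C5 and Se1 on the other.

23% into the stretch of the path in which the bonds change, the electronic energy at B3LYP-D3(BJ)/def2-SVP in the gas phase stands at 5.7 kcal/mol above the minimum at the reactant end of the path; C2-O7 is 2.38 Å long (bond order 0.15), C5-Se1 is 2.27 Å long (0.61).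

Where does the transition state lie? The transition state comes at 45% of the stretch of the path in which the bonds change.

How high does it stand? The calculation gives a barrier of 7.9 kcal/mol in electronic energy above the minimum at the reactant end of the path at B3LYP-D3(BJ)/def2-SVP in the gas phase. Beside it stands a barrier of 15.1 kcal/mol in electronic energy above the minimum at the reactant end of the path at ωB97M-V/def2-TZVP//B3LYP-D3(BJ)/def2-SVP in the gas phase.

How far have the forming and breaking bonds gone at that saddle point? The two forming and breaking bonds have made 38% of their change in bond order at the transition state, on average: by that measure (under 40% early, over 60% late) it is early; where it lies on the way, in per cent of the stretch, is another measure.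

I turn to C2-O7 and C5-Se1 once more.

97% into the stretch of the path in which the bonds change, the electronic energy at B3LYP-D3(BJ)/def2-SVP in the gas phase stands at 8.5 kcal/mol below the minimum at the reactant end of the path; C2-O7 is 1.48 Å long (bond order 0.88), C5-Se1 is 2.95 Å long (0.05). At 97% of that stretch the path is not yet at its end: the energy there lies 9.2 kcal/mol above the minimum at the product end of the path. For the whole step I get a reaction energy of -17.7 kcal/mol in electronic energy between the minima at the two ends of the path at B3LYP-D3(BJ)/def2-SVP in the gas phase.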